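`O=[N+]([O-])c1cccc([C@H:6]2[CH:4]=[CH:2][CH2:7][S@@:5](=O)[O:1]2)c1>>O=[N+]([O-])c1cccc(/[CH:6]=[CH:4]/[CH:2]=[CH2:7])c1.O=[S:5]=[O:1]`

`CC(=O)[C@@H:6]1[CH:4]=[CH:2][CH2:7][S@:5](=O)[O:1]1>>CC(=O)/[CH:6]=[CH:4]/[CH:2]=[CH2:7].O=[S:5]=[O:1]`

Each of the two reactions drawn here, read from left to right, is a retro-hetero-Diels-Alder loss of sulfur dioxide from a sultine to a diene.

What stays the same in both reactions is the six-membered ring of the sultine: O1, S5, C7, C2, C4 and C6 in sequence, closed by the bond from C6 back to O1. S5 carries one further oxygen outside the ring, C7 is a methylene carbon, C2 and C4 are joined by a double bond, and C6 bears one hydrogen and the group that varies. In each reaction two ring bonds break, C7-S5 and C6-O1, and the ring opens into two molecules. Among the atoms that stay joined, C7-C2 rises to a double bond, C4-C6 rises to a double bond, O1-S5 rises to a double bond, and C2-C4 drops to a single bond. The one group that is changed stands on C6, an atom that loses a bond to O1. In the 3-nitrophenyl member it is a benzene ring joined to C6 through one ring carbon, with a nitro group in the meta position; in the acetyl member it is a carbonyl carbon joined to C6 and carrying a methyl group. One product in each case is sulfur dioxide, built from S5, O1 and the oxygen outside the ring. The other is a butadiene with the carbon chain C7, C2, C4, C6, and it keeps the 3-nitrophenyl group or the acetyl group on its end carbon C6.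

One set of geometries, from B3LYP-D3(BJ)/def2-SVP, serves both levels; the two barriers have one kind of zero: the reactant at its lowest located minimum; two barriers that lie 1.0 kcal/mol or less apart count as too close to call; all barriers here are electronic energies in the gas phase.

At B3LYP/def2-SVP the barrier is 17.2 kcal/mol for the 3-nitrophenyl member and 20.7 kcal/mol for the acetyl member; the gap is 3.5 kcal/mol, and the lower barrier is the 3-nitrophenyl member's.

At B3LYP-D3(BJ)/def2-SVP, the 3-nitrophenyl member has a barrier of 17.2 kcal/mol and the acetyl member one of 21.3 kcal/mol: the two lie 4.1 kcal/mol apart, and the 3-nitrophenyl member has the lower barrier.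

Set against B3LYP/def2-SVP, B3LYP-D3(BJ)/def2-SVP moves the 3-nitrophenyl member's barrier by 0.0 kcal/mol and the acetyl member's by +0.6 kcal/mol; the gap between the two, counted as the acetyl member's barrier less the 3-nitrophenyl member's, changes from +3.5 kcal/mol to +4.1 kcal/mol, by 0.6 kcal/mol.

For the 240 pairs counted in this class, which 221 reactions make up, a gap moves by 0.2 kcal/mol in the median where a barrier moves by 0.4 kcal/mol (sizes alone), and by 0.6 kcal/mol or less in eight pairs of ten; where the gap is called at B3LYP/def2-SVP, in 113 pairs, the order holds at B3LYP-D3(BJ)/def2-SVP in 105, turns in none and is too close to call in 8; this pair is one of those counted.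

Where a further pair of the class comes in, the gap at B3LYP-D3(BJ)/def2-SVP is usually found within 0.6 kcal/mol of the gap at B3LYP/def2-SVP; the barriers themselves move at least twice as far: 0.4 kcal/mol in the median against 0.2 kcal/mol; these numbers are on the change of level alone, not on how true either level is.

This pair's gap moves by 0.6 kcal/mol, within the 0.6 kcal/mol that eight of ten keep; the 3-nitrophenyl member has the lower barrier at B3LYP/def2-SVP and at B3LYP-D3(BJ)/def2-SVP alike: the order holds.

How often such an estimate holds was counted on some computed cases of the class; for further cases it may hold less often.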